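Let us start with what sits where, and on the board we have `CC(=O)[N-:3]/[N+:8](C)=[N:9]/C(F)F.Br[C:2]#[CH:6]>>CC(=O)[N:3]1[N:8](C)[N:9](C(F)F)[CH:6]=[C:2]1Br`. N3 carries an acetyl group and the formal negative charge. N8 carries a methyl group and the formal positive charge, and it is double-bonded to N9. N9 carries a difluoromethyl group. On the other partner, bromine sits on C2 and hydrogen on C6. N9-C6 and N3-C2 are the two bonds that form. The drawn product has a ring of five atoms: N3, N8, N9, C6 and C2.

As drawn, from left to right, this step is a 1,3-dipolar cycloaddition of an azimine to an alkyne.

How high should the climb be from these structures alone? The forecaster expected the acetyl group to temper the nucleophilicity of N3. It reasoned that the difluoromethyl group would withdraw electron density from N9. Bromine was thought to activate the alkyne only mildly. The forecaster also expected some distortion cost for bending the alkyne. And the overall energy change? The forecaster reasoned that trading pi bonding for two new sigma bonds would release a great deal of energy. It expected the gain to be eroded by a product ring with two weak nitrogen-nitrogen bonds. It thought that puckering of the ring would cost energy too, and it assumed a partial loss of the acetyl stabilization of the anion.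

Now we want real energies. Before any of them goes on the board, the level is ωB97M-V/def2-TZVP//B3LYP-D3(BJ)/def2-SVP in the gas phase and the energies are given in electronic energy, unless something else is named; a barrier is counted from the separated molecules. For the saddle point of this ring closure, the calculation gives a barrier in electronic energy above the separated molecules at ωB97M-V/def2-TZVP//B3LYP-D3(BJ)/def2-SVP in the gas phase that comes to 15.9 kcal/mol. The blind forecast of 14.0 kcal/mol for the barrier in electronic energy above the separated molecules at ωB97M-V/def2-TZVP//B3LYP-D3(BJ)/def2-SVP in the gas phase was 1.9 kcal/mol too low, which counts as a hit.

Where does the count begin? The two partners can also start out from the complex that they form. That count gives a barrier in electronic energy above the complex of the two partners at ωB97M-V/def2-TZVP//B3LYP-D3(BJ)/def2-SVP in the gas phase that comes to 20.5 kcal/mol. Counted from the complex of the two partners the barrier in electronic energy at B3LYP-D3(BJ)/def2-SVP in the gas phase is 6.9 kcal/mol higher than counted from the separated molecules. Keep basis-set superposition in mind: with a double-zeta basis, partners that sit close use each other's basis functions, so the complex and the saddle point both come out a few kcal/mol too low relative to the separated molecules.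

Now we leave the structures alone and change only the method. The barrier in electronic energy above the separated molecules in the gas phase, always with the saddle point and the minima on both sides as optimised at B3LYP-D3(BJ)/def2-SVP, comes to 8.7 kcal/mol at B3LYP-D3(BJ)/def2-SVP, 8.5 kcal/mol at B3LYP-D3(BJ)/6-31G(d), 12.6 kcal/mol at M06-2X/6-31G(d), 12.4 kcal/mol at ωB97X-D/def2-SVP and 15.9 kcal/mol at ωB97M-V/def2-TZVP. Taken in turn, set against B3LYP-D3(BJ)/def2-SVP, B3LYP-D3(BJ)/6-31G(d)//B3LYP-D3(BJ)/def2-SVP moves the barrier, counted from the separated molecules, by 0.2 kcal/mol, which counts as about the same, both in electronic energy in the gas phase. Next on the board, set against B3LYP-D3(BJ)/def2-SVP, M06-2X/6-31G(d)//B3LYP-D3(BJ)/def2-SVP raises the barrier, counted from the separated molecules, by 3.9 kcal/mol, both in electronic energy in the gas phase. And then, set against B3LYP-D3(BJ)/def2-SVP, ωB97X-D/def2-SVP//B3LYP-D3(BJ)/def2-SVP raises the barrier, counted from the separated molecules, by 3.7 kcal/mol, both in electronic energy in the gas phase.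

Finally we surround the molecules with a continuum. Going from the gas phase to the SMD (solvation model based on density) continuum model of toluene at B3LYP-D3(BJ)/def2-SVP, in electronic energy, moves the barrier, counted from the separated molecules, by 0.2 kcal/mol, which counts as about the same. Then going from the gas phase to the SMD (solvation model based on density) continuum model of acetonitrile at B3LYP-D3(BJ)/def2-SVP, in electronic energy, moves the barrier, counted from the separated molecules, by 0.5 kcal/mol, which counts as about the same, while going from the gas phase to a conductor-like polarizable continuum model of acetonitrile at B3LYP-D3(BJ)/def2-SVP, in electronic energy, raises the barrier, counted from the separated molecules, by 1.7 kcal/mol.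

Where does the step lead? The calculation reports a reaction energy of -71.0 kcal/mol in electronic energy between the separate, relaxed molecules of the two sides at ωB97M-V/def2-TZVP//B3LYP-D3(BJ)/def2-SVP in the gas phase. The blind forecast of -38.0 kcal/mol for the reaction energy in electronic energy between the separate, relaxed molecules of the two sides at ωB97M-V/def2-TZVP//B3LYP-D3(BJ)/def2-SVP in the gas phase was 33.0 kcal/mol too high. We also write down a reaction energy of -62.2 kcal/mol in electronic energy between the minima at the two ends of the path at ωB97M-V/def2-TZVP//B3LYP-D3(BJ)/def2-SVP in the gas phase. Beside it we note a reaction energy of -60.2 kcal/mol in electronic energy between the minima at the two ends of the path at B3LYP-D3(BJ)/def2-SVP in the gas phase.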